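In `C[C:9]#[N+:1][O-:6].c1coc([CH:5]=[O:3])n1>>C[C:9]1=[N:1][O:6][C@@H:5](c2ncco2)[O:3]1` I have two bonds to make, C9-O3 and O6-C5. No bond is drawn as broken outright. O3-C5 drops to a single bond. C9-N1 is drawn triple on the left and double on the right. On the left N1 carries a plus charge and O6 a minus charge. On the right both atoms are neutral. C9 carries the methyl group. C5 carries a ring of five atoms with one nitrogen and one oxygen in it. The new bonds join the two molecules at both ends, so a ring of five atoms closes: C9, N1, O6, C5 and O3.

As drawn, from left to right, this step is a 1,3-dipolar cycloaddition of a nitrile oxide to a carbonyl group.

Now I want the height of the barrier. But which height? Which kind of energy do I quote? From which zero do I count, the separated molecules or the complex they form? I fix one convention and start there.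

My convention: unless something else is named, an energy here is an electronic energy at ωB97M-V/def2-TZVP on geometries from B3LYP-D3(BJ)/def2-SVP in the gas phase, and a barrier is counted from the separated molecules. Starting there, the calculation gives a barrier in electronic energy above the separated molecules at ωB97M-V/def2-TZVP//B3LYP-D3(BJ)/def2-SVP in the gas phase that comes to 10.0 kcal/mol. I commit to that as my reference and change one thing at a time.

First I add the zero-point energy. Now I have a barrier in electronic energy with zero-point energy above the separated molecules at ωB97M-V/def2-TZVP//B3LYP-D3(BJ)/def2-SVP in the gas phase that comes to 11.0 kcal/mol.

The enthalpy of activation is the heat content of the saddle point minus that of the starting point, with vibrational and thermal energy included in both. I write down a barrier in enthalpy above the separated molecules at ωB97M-V/def2-TZVP//B3LYP-D3(BJ)/def2-SVP in the gas phase that comes to 10.3 kcal/mol.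

Now free energy, with the plain harmonic treatment. I write down a barrier in free energy (harmonic, 1 atm) above the separated molecules at ωB97M-V/def2-TZVP//B3LYP-D3(BJ)/def2-SVP in the gas phase that comes to 22.4 kcal/mol.

Then I change how the low modes are treated. That step brings a barrier in free energy (low modes after Grimme, 1 atm) above the separated molecules at ωB97M-V/def2-TZVP//B3LYP-D3(BJ)/def2-SVP in the gas phase that comes to 23.1 kcal/mol.

After that I change the standard state from a pressure to a concentration. With the harmonic modes I reach a barrier in free energy (harmonic, 1 M) above the separated molecules at ωB97M-V/def2-TZVP//B3LYP-D3(BJ)/def2-SVP in the gas phase that comes to 20.5 kcal/mol. With the low modes treated after Grimme I reach a barrier in free energy (low modes after Grimme, 1 M) above the separated molecules at ωB97M-V/def2-TZVP//B3LYP-D3(BJ)/def2-SVP in the gas phase that comes to 21.2 kcal/mol.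

Now the zero. So far I have counted from the separated molecules. The two partners also form a complex, and that minimum is a starting point of its own. The saddle point stays the same. I move only the zero.

For the electronic energy I now have a barrier in electronic energy above the complex of the two partners at ωB97M-V/def2-TZVP//B3LYP-D3(BJ)/def2-SVP in the gas phase that comes to 15.7 kcal/mol. For the enthalpy I have a barrier in enthalpy above the complex of the two partners at ωB97M-V/def2-TZVP//B3LYP-D3(BJ)/def2-SVP in the gas phase that comes to 14.7 kcal/mol. For the free energy I take a barrier in free energy (low modes after Grimme, 1 M) above the complex of the two partners at ωB97M-V/def2-TZVP//B3LYP-D3(BJ)/def2-SVP in the gas phase that comes to 17.3 kcal/mol.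

Where does the step lead? The step has a reaction energy in electronic energy between the minima at the two ends of the path at B3LYP-D3(BJ)/def2-SVP in the gas phase that comes to -22.2 kcal/mol. It also has a reaction energy in electronic energy between the minima at the two ends of the path at ωB97M-V/def2-TZVP//B3LYP-D3(BJ)/def2-SVP in the gas phase that comes to -33.1 kcal/mol.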